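At the reactant end of the path stand two partners, `CC(=O)[N-]/[N+](C)=N/C(F)(F)F` and `C#CC`, and the step as drawn, with labels on the reacting atoms, is `CC(=O)[N-:4]/[N+:6](C)=[N:1]/C(F)(F)F.C[C:8]#[CH:9]>>CC(=O)[N:4]1[N:6](C)[N:1](C(F)(F)F)[C:8](C)=[CH:9]1`. One partner holds a chain of three nitrogens, N4, N6 and N1. N4 carries the acetyl group and a formal negative charge. N6, in the middle, carries a methyl group and a formal positive charge, and it is joined to N1 by a double bond. N1 carries the trifluoromethyl group. The other partner has a triple bond between C8, which bears a methyl group, and C9, which bears a hydrogen.

As drawn, from left to right, this step is a 1,3-dipolar cycloaddition of an azimine to an alkyne.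

Reading the two sides of the arrow, two bonds form: N1-C8 and N4-C9. The drawn product holds a ring of five atoms. Going round it, N4 is joined to N6, N6 to N1, N1 to C8, C8 to C9 and C9 back to N4. N1-N6 drops to a single bond, and C8-C9 drops to a double bond. In the drawn product N4, N6 and N1 carry no formal charge. What is open is how the path runs between these two sides.

For the numbers that now come, unless something else is named, an energy here is an electronic energy at B3LYP-D3(BJ)/def2-SVP in the gas phase, and a barrier is counted from the complex of the two partners. For the bonds, the bond orders are of Wiberg's kind, in the IAO basis.

Where on the path does the transition state lie? The transition state comes at 37% of the stretch of the path in which the bonds change, and judged by how far the bond changes have come, the transition state is early. At that point the pairs to look at are N1 with C8 and N4 with C9. At 37% of the stretch of the path in which the bonds change the electronic energy at B3LYP-D3(BJ)/def2-SVP in the gas phase is 15.7 kcal/mol above the complex of the two partners, with N1-C8 at 2.29 Å (bond order 0.27), N4-C9 at 2.10 Å (0.34).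

How high does the saddle point stand? The climb comes out as a barrier in electronic energy above the complex of the two partners at B3LYP-D3(BJ)/def2-SVP in the gas phase that comes to 15.7 kcal/mol. Beside it stands a barrier in electronic energy above the complex of the two partners at ωB97M-V/def2-TZVP//B3LYP-D3(BJ)/def2-SVP in the gas phase that comes to 19.8 kcal/mol.

How many stages does the path run through? The path has a single stage.

Do the two new bonds, N1-C8 and N4-C9, change together or one after the other? N1-C8 reaches half of its change at 56% of the stretch of the path in which the bonds change, and N4-C9 reaches half of its change at 48% of that stretch.

How far have N1-C8 and N4-C9 come near the close of the stretch? At 96% of the stretch of the path in which the bonds change the electronic energy at B3LYP-D3(BJ)/def2-SVP in the gas phase is 36.7 kcal/mol below the complex of the two partners, with N1-C8 at 1.57 Å (bond order 0.94), N4-C9 at 1.47 Å (0.97). At 96% of that stretch the path is not yet at its end: the energy there lies 14.4 kcal/mol above the minimum at the product end of the path. The step has a reaction energy in electronic energy between the minima at the two ends of the path at B3LYP-D3(BJ)/def2-SVP in the gas phase that comes to -51.1 kcal/mol.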